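`[Pd:6]([C@H:4]([CH2:5]c1ncc(N2[C@@H]3[C@H](C2)CNC3)cc1)C(=O)OC)(<-[P:3](C(C)(C)C)(c1c(cccc1)-c1ccccc1)C(C)(C)C)[Cl:1]`

Next to the metal, Pd6, sits C4 with its methyl ester, and one bond further out sits C5 with H5 and a pyridine ring, whose far side carries a fused pair of saturated nitrogen rings. You asked what happens to this alkyl group on palladium, and the answer starts with the step itself: `[Pd:6]([C@H:4]([CH2:5]c1ncc(N2[C@@H]3[C@H](C2)CNC3)cc1)C(=O)OC)(<-[P:3](C(C)(C)C)(c1c(cccc1)-c1ccccc1)C(C)(C)C)[Cl:1]>>[PdH:6]<-1(<-[CH:4](C(=O)OC)=[CH:5]1c1ncc(cc1)N1C[C@H]2[C@@H]1CNC2)(<-[P:3](C(C)(C)C)(c1c(cccc1)-c1ccccc1)C(C)(C)C)[Cl:1]`

The step is the loss of a beta hydrogen from a palladium alkyl to the metal. At the start Pd6 bears a biphenylyl di-tert-butylphosphine and chloride. Both ends of that phosphine stay attached through P3 alone, and the fused nitrogen rings sit well away from the metal throughout. The origin of geometries and energies is a neural network potential named OrbMol v2. Now read the changes in the drawing. By the drawing, Pd6-H5 forms, and C5-H5 breaks; C5 joins Pd6 as part of the bound alkene. The ester on C4 and the pyridine ring on C5 keep their places on those carbons, and the link between C5 and C4 becomes a double bond.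

The drawing leaves some questions open. Where is H5 before the step begins? It is not drawn, but at the start H5 and C5 are already held by Pd6, an agostic contact. Which atoms stand opposite each other on Pd6 at each end of the step? On Pd6, C4 lies opposite P3 at the start and the former H5 opposite Cl1 at the end; forms with the ligands rearranged were not computed. How do the ester and the pyridine ring stand on the new alkene? At the end the two groups on the bound alkene stand on opposite sides of the double bond. Keep the frame of the calculation in view as well. This is a single step of the cycle, from a complex taken as already formed.

Now take the shape at the three points, and follow the travelling hydrogen first. In the starting form C5-H5 is 1.22 Å, at the top of the barrier 1.63 Å. Pd6-H5 is 1.54 Å at the top of the barrier and 1.52 Å in the final form. Next, look at how the metal holds the carbons. In the starting form Pd6-C5 is 2.29 Å, at the top of the barrier 2.26 Å. Pd6-C4 measures 2.16 Å at the top of the barrier, against 2.03 Å in the starting form and 2.37 Å in the final form. The carbon framework of the new alkene comes next. C4-C5 is 1.48 Å in the starting form, 1.40 Å at the top of the barrier and 1.36 Å in the final form. Last come the atoms that stay on the metal from start to finish. Pd6-P3 is 2.35 Å at the top of the barrier, against 2.42 Å in the starting form and 2.27 Å in the final form. Pd6-Cl1 moves from 2.33 Å through 2.38 Å at the top of the barrier to 2.42 Å.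

OrbMol v2 aims to copy ωB97M-V/def2-TZVPD, and a small network trained at that level on like steps corrected the electronic energies. How much energy does the step need, and where does it finish? The measure is gas-phase electronic energy, from the starting form. Going forward, the step faces a barrier of 2.1 kcal/mol. A single initial conformer underlies the barrier. The end lies 3.5 kcal/mol below the start. One barrier of the step, forward or back, is near the error of the method. One last note for reading these values: the electronic energies hold no zero-point energy, while a hydrogen moves in this step.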